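`C/[N:8]=[C:2](/C)[C@H:9](N)[OH:6]`

C9-N8 and C2-O6 have to form and C9-O6 has to break in `C/[N:8]=[C:2](/C)[C@H:9](N)[OH:6]>>C[N:8]1[C@:2](C)([OH:6])[C@H:9]1N`. A carbon-nitrogen bond forms, a carbon-oxygen bond forms, a carbon-oxygen bond breaks and a carbon-nitrogen double bond becomes a single bond: this pattern the step shares with the other members of its class, steps that start from one molecule, all from a public data set, all recomputed alike. The sorting looks at the changing bonds and at which of them share an atom, at nothing beyond in the molecule; the members hold up to 9 non-hydrogen atoms.

What is the starting molecule? It is an open chain that holds one carbon-nitrogen double bond, between N8 and C2. N8 carries a methyl group beside that double bond. C2 carries a second methyl group and a single bond to C9. C9 is a stereocentre: it bears a hydrogen, an amino group and the hydroxyl group whose oxygen is O6.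

What becomes of the double bond? C2-N8 drops to a single bond.

Which atoms make up the ring at the saddle point? The reacting atoms N8, C2, O6 and C9 form a ring of four atoms there, in the order in which they are named.

What is new in the product? A three-membered ring closes through N8, C2 and C9. C2 now bears the hydroxyl group of O6 and its methyl group beside the two ring bonds, and it has become a stereocentre as drawn. C9 now bears the amino group and its hydrogen beside two ring bonds, and N8 is a ring nitrogen with its methyl group.

Geometries from B3LYP-D3(BJ)/def2-SVP; on them electronic energies in the gas phase, barriers from the minimum at the reactant end of the path.

The barrier of this step: 57.8 kcal/mol at B3LYP/def2-SVP; 57.4 kcal/mol at B3LYP-D3(BJ)/def2-SVP; the move, -0.4 kcal/mol. The class's own record, 74 steps computed alike: a median move of -0.4 kcal/mol, eight of ten from -1.6 kcal/mol to +0.2 kcal/mol: this step lies inside that span. In the median the class hardly moves, by -0.4 kcal/mol: what matters is the allowance; take the barrier at B3LYP/def2-SVP of a next step computed alike and add the median of its class; the barrier at B3LYP-D3(BJ)/def2-SVP should lie within 1.2 kcal/mol of that: in the class itself that held for eight of ten or more of the steps. Taken as it is, this step's barrier at B3LYP/def2-SVP misses the one at B3LYP-D3(BJ)/def2-SVP by 0.4 kcal/mol; once the median is added the distance is 0.0 kcal/mol (the sum: 57.4 kcal/mol): within the allowance. This step belongs to the 74 steps counted.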